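How far along its path does the saddle point of this step lie, and does the step go with others of its class?

Let us begin with what sits on or next to the reacting atoms in the structures as drawn: `COC(=O)[CH:2]=[N+:7]=[N-:6].C[C:8]#[C:3]Br>>COC(=O)[C@H:2]1[N:7]=[N:6][C:8](C)=[C:3]1Br`. The step drawn here, read from left to right, is a 1,3-dipolar cycloaddition of a diazo compound to an alkyne.

The diazo compound, `COC(=O)[CH:2]=[N+:7]=[N-:6]`, offers a chain of three reacting atoms: C2, N7 and N6. C2 carries one hydrogen and the ester group, a methyl ester joined to C2 through its carbonyl carbon, so a carbonyl group stands right next to a reacting atom. N7 is drawn with a positive formal charge and N6, the end of the chain, with a negative one; neither nitrogen carries any further group. The alkyne, `C[C:8]#[C:3]Br`, offers the two carbons of its triple bond. C3 carries the bromine atom and C8 carries the methyl group. Each alkyne carbon thus has one substituent: a halogen on C3 and a carbon group on C8.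

Now follow the atoms across the arrow. Two new bonds form: C2-C3 joins the carbon of the diazo compound to the bromine-bearing carbon, and N6-C8 joins the terminal nitrogen to the methyl-bearing carbon. C2-N7 drops to a single bond. C3-C8, a triple bond in the alkyne, stands as a double bond in the product. Between N7 and N6 the drawing has a double bond on both sides of the arrow.

The product, `COC(=O)[C@H:2]1[N:7]=[N:6][C:8](C)=[C:3]1Br`, is a ring of five atoms holding C2, N7, N6, C8 and C3. In that ring C2 keeps its hydrogen and its ester group and is drawn as a stereocentre. C3 keeps the bromine and C8 the methyl group, one on each end of the ring's carbon-carbon double bond. At the saddle point the reacting atoms C2, N7, N6, C8 and C3 form a ring of five atoms. How far have C2-C3 and N6-C8 come at that saddle point, and where does this step stand in its class?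

At B3LYP-D3(BJ)/def2-SVP in the gas phase: electronic energies, counted from the complex of the two partners; a bond's progress is the share made of its change in Wiberg bond order between the path's two ends. 23.8 kcal/mol is the barrier, -41.9 kcal/mol the reaction energy. The saddle point in numbers: C2-C3 2.25 Å (bond order 0.29) and N6-C8 2.30 Å (bond order 0.25). 26%: so far, on the mean, the two forming bonds have come at the saddle point; over 233 steps of the class, computed alike, the median is 27%, and the middle eight tenths run from 23% to 30%: this step lies inside that span. Of these steps the half with a reaction energy of -44.0 kcal/mol or under has its saddle points at a median of 25%, the other half at 28%: in this class the bonds have come less far at the saddle points of the more downhill steps; this step is of the less downhill half. Beside two other classes computed alike, from the most downhill on, each with its median reaction energy and the median of how far the bonds have come at its saddle points: this step's class, 233 steps: -44.0 kcal/mol, 27%; a [3,3]-sigmatropic rearrangement of an allylic imidate to an amide (the Overman type), 90 steps: -19.1 kcal/mol, 45%; a loss of dinitrogen from a 2,5-disubstituted tetrazole to a nitrile imine, 74 steps: +20.4 kcal/mol, 68%. A next step of this step's class has 4 points to allow for around the class's median: eight of ten or more of its steps keep within that; less far the more downhill that next step is.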